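Let us put the two structures on the board, `Nc1c[nH]c(N)c1` on the left and `Nc1cc([NH3+])[c-][nH]1` on the right, and begin where the forecaster began. The forecaster pictured a hydrogen that has to hop between two atoms sitting close to one another. It reasoned that the bridging hydrogen could lie along the axis of neither the old bond nor the new one. Such a shift, unassisted by any other molecule, was expected to be intrinsically costly.

Then the forecaster thought about what stands at the other end. It reasoned that the product would carry a positive nitrogen and a negative carbon with nothing nearby to relieve either charge. The forecaster argued that the ring nitrogen and the second amino group would push electron density toward the carbon that gives up its hydrogen, so that the removal should be harder still. From this it concluded that the barrier would be very high and that the saddle point would come late on the path. The bond from carbon to hydrogen was expected to be stretched well beyond its normal length there, while the bond from nitrogen to hydrogen should already be short.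

Now we read the drawing itself. In `Nc1cc([NH2:7])[cH:2][nH]1>>Nc1cc([NH3+:7])[c-:2][nH]1` only two bonds change. C2-H2 breaks. N7-H2 forms. The nitrogen N7 ends as an ammonium centre and C2 is left with a formal negative charge.

We turn to the geometry. The hydrogen starts from a C2-H2 distance of 1.09 Å at the reactant end of the path, and the optimised saddle point shows a C2-H2 distance of 1.57 Å at the transition state. On that stretch, the forecast of 1.48 Å for C2-H2 is 0.09 Å shorter than the calculated value and counts as a hit. On the nitrogen side the same structure has an N7-H2 distance of 1.27 Å, on the way to an N7-H2 distance of 1.04 Å at the product end of the path. The blind forecast of 1.27 Å for N7-H2 at the transition state is exactly the calculated value and counts as a hit.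

How far has each bond come by then? A word on conventions: the bond orders are of Wiberg's kind, in the IAO basis and the charges are IAO charges, at B3LYP-D3(BJ)/def2-SVP. In these terms the calculation finds that C2-H2 has made 63% of its change in bond order at the transition state and that N7-H2 has made 61% of its change in bond order. We can add that along the path C2-H2 and N7-H2 change together, and the path has a single stage. Regarding the place of the saddle point along the path, the blind forecast that the transition state would be late holds: the saddle point is late.

That leaves the height of the climb. Before we write it on the board, the convention: energies are given in electronic energy at ωB97M-V/def2-TZVP//B3LYP-D3(BJ)/def2-SVP in the gas phase, unless something else is named, and a barrier is counted from the minimum at the reactant end of the path. The far minimum lies at a reaction energy in electronic energy between the minima at the two ends of the path at ωB97M-V/def2-TZVP//B3LYP-D3(BJ)/def2-SVP in the gas phase that comes to 64.0 kcal/mol. For the climb itself we obtain a 74.2 kcal/mol barrier in electronic energy above the minimum at the reactant end of the path at ωB97M-V/def2-TZVP//B3LYP-D3(BJ)/def2-SVP in the gas phase. Set against this number, the blind forecast of 72.0 kcal/mol for the barrier in electronic energy above the minimum at the reactant end of the path at ωB97M-V/def2-TZVP//B3LYP-D3(BJ)/def2-SVP in the gas phase lies 2.2 kcal/mol under the calculated value.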